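`CC(C)[CH2:2][C:3](=O)[N:5]=[N+:6]=[N-:4]`

C2-N5, C2-C3 and N5-N6 are the bonds to be made and broken in `CC(C)[CH2:2][C:3](=O)[N:5]=[N+:6]=[N-:4]>>CC(C)[CH2:2][N:5]=[C:3]=O.[N:6]#[N:4]`. As drawn, from left to right, this step is a Curtius rearrangement.

The starting material is an acyl azide on a short branched chain. C3 is the carbonyl carbon, and it carries three things: the oxygen, the methylene carbon C2 and the azide nitrogen N5. C2 bears two hydrogens and an isopropyl group, and the only bond joining it to the reacting end of the molecule is the one to C3. The azide is a chain of three nitrogens, N5, N6 and N4. N5 is singly bonded to C3 and doubly bonded to N6. N6 carries the formal plus charge and is doubly bonded to N4, and N4, at the end of the chain, carries the formal minus charge. There is one reactant, and the equation shows no partner, reagent or catalyst.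

One bond forms and two break. C2-C3 breaks, which takes the methylene carbon off the carbonyl carbon, and C2-N5 forms, which puts that same carbon on the nitrogen. The isopropyl group stays on C2 throughout. N5-N6 breaks, which cuts the azide chain between its inner two nitrogens. In the same step C3-N5 rises to a double bond and N6-N4 rises to a triple bond. The products are an isocyanate, where C3 now bears only N5 and the oxygen, and dinitrogen, made of N6 and N4.

Counted from the reactant at its lowest located minimum: electronic energies, gas phase, geometries from B3LYP-D3(BJ)/def2-SVP throughout. Between M06-2X/def2-TZVP and ωB97M-V/def2-TZVP this step's barrier moves by -3.9 kcal/mol: from 30.8 kcal/mol to 26.9 kcal/mol. The class's own record, 203 steps computed alike: a median move of -3.8 kcal/mol, eight of ten from -4.3 kcal/mol to -3.4 kcal/mol: this step lies inside that span. Add the class's median to a barrier at M06-2X/def2-TZVP: in eight of ten or more of these steps the sum lay within 0.5 kcal/mol of the barrier at ωB97M-V/def2-TZVP; on a next step of the class allow for as much. On this step itself 30.8 kcal/mol with the median added gives 27.0 kcal/mol, 0.1 kcal/mol from the 26.9 kcal/mol at ωB97M-V/def2-TZVP: within that allowance.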